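Start with what the drawings show. In `[H]/N=[CH:2]/C`, C2 is doubly bonded to a nitrogen that carries a hydrogen, and C2 also holds a methyl group and H2. In `C[C:9](=O)[O:5]O`, C9 holds a methyl group, a carbonyl oxygen and O5, and O5 is bonded to a second oxygen with its own hydrogen. What must be settled next is which bonds change. In `C[CH:9]=O`, C9 holds the former H2; in `[H]/N=[C:2](/C)[O:5]O`, C2 holds O5. So C9-H2 and O5-C2 form, while C2-H2 and C9-O5 break: H2 and O5 trade carbons. At the saddle point, C2, H2, C9 and O5 make a ring of four atoms.

This saddle point and the minima on both sides were optimised at B3LYP-D3(BJ)/def2-SVP, and each other level here is a single point on those geometries. A careful reader asks two things of such a step. What height does each level assign to the barrier? How far does each stand from the number at the level of the optimisation?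

The level is B3LYP-D3(BJ)/def2-SVP in the gas phase and the energies are given in electronic energy, unless something else is named; a barrier is counted from the separated molecules. For the optimisation's own level, the calculation arrives at a barrier in electronic energy above the separated molecules at B3LYP-D3(BJ)/def2-SVP in the gas phase that comes to 65.9 kcal/mol. What happens on the same geometries at a second level? There the answer is a barrier in electronic energy above the separated molecules at B3LYP/def2-SVP//B3LYP-D3(BJ)/def2-SVP in the gas phase that comes to 71.4 kcal/mol. And with another functional and another basis set? On those geometries the answer comes out as a barrier in electronic energy above the separated molecules at ωB97M-V/def2-TZVP//B3LYP-D3(BJ)/def2-SVP in the gas phase that comes to 76.5 kcal/mol.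

The same caution applies to the two ends of the reaction, so what energy separates them? The optimisation's own level assigns a reaction energy of 10.5 kcal/mol in electronic energy between the separate, relaxed molecules of the two sides at B3LYP-D3(BJ)/def2-SVP in the gas phase. The second level brings a reaction energy of 10.6 kcal/mol in electronic energy between the separate, relaxed molecules of the two sides at B3LYP/def2-SVP//B3LYP-D3(BJ)/def2-SVP in the gas phase. The third yields a reaction energy of 11.0 kcal/mol in electronic energy between the separate, relaxed molecules of the two sides at ωB97M-V/def2-TZVP//B3LYP-D3(BJ)/def2-SVP in the gas phase.

That leaves the second question, which needs each barrier set against the starting level, taken in the same order. Going from B3LYP-D3(BJ)/def2-SVP to B3LYP/def2-SVP//B3LYP-D3(BJ)/def2-SVP, in electronic energy in the gas phase, raises the barrier, counted from the separated molecules, by 5.5 kcal/mol. For the remaining level, going from B3LYP-D3(BJ)/def2-SVP to ωB97M-V/def2-TZVP//B3LYP-D3(BJ)/def2-SVP, in electronic energy in the gas phase, raises the barrier, counted from the separated molecules, by 10.6 kcal/mol.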